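Begin at the reactant end of the path, before any bond has started to change. Here is the reaction as drawn: `CC(C)(C)[N+:5](=[CH2:1])[O-:2].CO[C:6]#[CH:8]>>CO[C:6]1=[CH:8][O:2][N:5](C(C)(C)C)[CH2:1]1`. As drawn, from left to right, this step is a 1,3-dipolar cycloaddition of a nitrone to an alkyne.

What stands on the left of the arrow? The nitrone, `[CH2:1]=[N+:5]([O-:2])C(C)(C)C`, offers you a chain of three reacting atoms: C1, N5 and O2. C1 is a methylene end, carrying two hydrogens and joined to N5 by a double bond. N5 bears the formal positive charge, O2 bears the formal negative charge, and a single bond joins the two. What else is on N5? A tert-butyl group, which stands right next to both ends of that chain.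

Now the partner, `[CH:8]#[C:6]OC`. Its reacting atoms are C6 and C8, joined by a triple bond. C6 carries a methoxy group, attached through its oxygen. C8 is the terminal carbon and carries one hydrogen. So the two ends of this alkyne differ as drawn: one bears the methoxy group, the other a hydrogen.

Follow the atoms across the arrow. Which new bonds must appear? There are two. C1-C6 forms, joining the methylene end to the carbon that carries the methoxy group. O2-C8 forms, joining the oxygen of the nitrone to the terminal carbon. No atom leaves. And the old bonds? C1-N5 drops to a single bond, and C6-C8 drops from a triple to a double bond. N5-O2 is drawn single on both sides, and the formal charges on N5 and O2 are gone from the drawing on the right.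

The product is `CO[C:6]1=[CH:8][O:2][N:5](C(C)(C)C)[CH2:1]1`, a neutral molecule with a five-membered ring. You can walk round it: C1, C6, C8, O2, N5, and back to C1. The methoxy group stays on C6, one carbon of the ring double bond. The hydrogen stays on C8, the other carbon of that double bond, which is now bonded to O2. The tert-butyl group stays on N5, between C1 and O2 in the ring. C1 keeps its two hydrogens and lies between N5 and C6.

What lies between the two ends of the path? At the saddle point, the reacting atoms C1, N5, O2, C8 and C6 form a ring of five atoms.

A bond's progress is the share made of its change in Wiberg bond order from end to end of the path; the energies, electronic, in the gas phase, at B3LYP-D3(BJ)/def2-SVP, count from the complex of the two partners. 15.9 kcal/mol up to the saddle point, -45.5 kcal/mol from end to end of the path. The saddle point has C1-C6 at 2.10 Å (bond order 0.36) and O2-C8 at 2.26 Å (bond order 0.28). At the saddle point the two forming bonds have come 31% of their way on the mean; its class, 223 steps computed alike, has a median of 31%, with eight of ten from 28% to 33%: this step lies inside that span. Of these steps the half with a reaction energy of -43.3 kcal/mol or under has its saddle points at a median of 29%, the other half at 32%: in this class the bonds have come less far at the saddle points of the more downhill steps; this step is of the more downhill half. Beside two other classes computed alike, from the most downhill on, each with its median reaction energy and the median of how far the bonds have come at its saddle points: this step's class, 223 steps: -43.3 kcal/mol, 31%; a cycloreversion of a primary ozonide to a carbonyl oxide and a carbonyl compound, 32 steps: -10.1 kcal/mol, 54%; a Chugaev elimination, 42 steps: +2.6 kcal/mol, 45%.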